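`CC(=O)O/[CH:2]=[CH:7]/[CH:6]=[CH2:5].C[C:8](c1ccccc1)=[S:1]`

Notes to self, barrier bookkeeping. The ring to keep in view holds six reacting atoms at the transition state, S1, C8, C2, C7, C6 and C5, and the transition state is endo. The step as drawn: `CC(=O)O/[CH:2]=[CH:7]/[CH:6]=[CH2:5].C[C:8](c1ccccc1)=[S:1]>>CC(=O)O[C@@H:2]1[CH:7]=[CH:6][CH2:5][S:1][C@:8]1(C)c1ccccc1`. As drawn, from left to right, this step is a hetero-Diels-Alder reaction of a diene with a thiocarbonyl compound.

Reading the drawing: the four-carbon chain runs C2, C7, C6, C5, with the acetoxy group on C2 and a methylene end at C5. S1 and C8 supply the other two ring atoms, and C8 carries the methyl and phenyl groups. Two bonds form, C2-C8 and C5-S1. C8-S1, C2-C7 and C6-C5 each drop to a single bond, and C7-C6 rises to a double bond.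

One saddle point joins these structures, and it can be quoted as several numbers. How high is it? And how far does the figure move with each term that comes in?

Convention for these notes: the level is ωB97M-V/def2-TZVP//B3LYP-D3(BJ)/def2-SVP in the gas phase, the energies are given in electronic energy and a barrier is counted from the separated molecules, unless something else is named. For the bare electronic energy, the calculation lands on a barrier that comes to 12.9 kcal/mol above the separated molecules, in electronic energy at ωB97M-V/def2-TZVP//B3LYP-D3(BJ)/def2-SVP in the gas phase.

Next term, zero-point energy. This kind of energy gives a barrier that comes to 14.5 kcal/mol above the separated molecules, in electronic energy with zero-point energy at ωB97M-V/def2-TZVP//B3LYP-D3(BJ)/def2-SVP in the gas phase. For the same saddle point, the barrier, counted from the separated molecules, rises by 1.6 kcal/mol when electronic energy with zero-point energy takes the place of electronic energy at B3LYP-D3(BJ)/def2-SVP in the gas phase.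

The enthalpy of activation is the enthalpy of the saddle point minus the enthalpy of the separated molecules, with zero-point energy, thermal energy and the pressure-volume term all included. For this step, the enthalpy entry is a barrier that comes to 13.6 kcal/mol above the separated molecules, in enthalpy at ωB97M-V/def2-TZVP//B3LYP-D3(BJ)/def2-SVP in the gas phase. Checking the shift, the barrier, counted from the separated molecules, moves by 0.7 kcal/mol when enthalpy takes the place of electronic energy at B3LYP-D3(BJ)/def2-SVP in the gas phase: the two values count as about the same.

What happens on going to free energy? The harmonic treatment yields a barrier that comes to 29.7 kcal/mol above the separated molecules, in free energy (harmonic, 1 atm) at ωB97M-V/def2-TZVP//B3LYP-D3(BJ)/def2-SVP in the gas phase. As a shift, the barrier, counted from the separated molecules, rises by 16.8 kcal/mol when free energy (harmonic, 1 atm) takes the place of electronic energy at B3LYP-D3(BJ)/def2-SVP in the gas phase.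

Then the low modes. Treating them after Grimme yields a barrier that comes to 29.9 kcal/mol above the separated molecules, in free energy (low modes after Grimme, 1 atm) at ωB97M-V/def2-TZVP//B3LYP-D3(BJ)/def2-SVP in the gas phase.

Last setting to write down is the standard state. The harmonic free energy now stands as a barrier that comes to 27.8 kcal/mol above the separated molecules, in free energy (harmonic, 1 M) at ωB97M-V/def2-TZVP//B3LYP-D3(BJ)/def2-SVP in the gas phase. With the Grimme treatment, the entry is a barrier that comes to 28.0 kcal/mol above the separated molecules, in free energy (low modes after Grimme, 1 M) at ωB97M-V/def2-TZVP//B3LYP-D3(BJ)/def2-SVP in the gas phase.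

Where does the step lead? The path has a reaction energy of -20.0 kcal/mol between the minima at the two ends of the path, in electronic energy at B3LYP-D3(BJ)/def2-SVP in the gas phase. The path also has a reaction energy of -27.2 kcal/mol between the minima at the two ends of the path, in electronic energy at ωB97M-V/def2-TZVP//B3LYP-D3(BJ)/def2-SVP in the gas phase.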